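How does the step `N#CC[C:5](CC#N)=[N+:4]([O-])[O-].CC(C)(F)[CH:6]=[O:1]>>CC(C)(F)[C@H:6]([C:5](CC#N)(CC#N)[N+:4](=O)[O-])[O-:1]` run, from the bonds it changes to its barrier and its end point? C5-C6 forms, and as drawn no bond breaks. C5-N4 drops to a single bond, C6-O1 drops to a single bond, and the bond from N4 to one of its oxygens rises to a double bond. As drawn, from left to right, this step is an addition of a nitronate to an aldehyde, the carbon-carbon step of the Henry reaction. Partner A is `N#CC[C:5](CC#N)=[N+:4]([O-])[O-]`, which bears N4 and C5, and partner B is `CC(C)(F)[CH:6]=[O:1]`, which bears O1 and C6. C5 carries two cyanomethyl groups and is double-bonded to N4, and N4 holds a formal positive charge and two oxygens with a formal negative charge each. C6 is the aldehyde carbon: it is double-bonded to O1, bears a hydrogen, and is joined to a carbon with a fluorine and two methyl groups. In the product C5 holds four single bonds, to N4, to C6 and to the two cyanomethyl groups, and O1 bears the formal negative charge. As drawn, C6 ends as a stereocentre.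

Bond orders are Wiberg bond orders in the IAO basis and charges are IAO charges, at B3LYP-D3(BJ)/ma-def2-SVP (with p functions on hydrogen). How far has the new bond come at the transition state, which partner gives electrons, what does it cost to bend each partner into shape, and how high is the barrier?

The calculation locates a saddle point with a single imaginary frequency of 308i cm-1. It has C5-C6 at 1.96 Å at the transition state, and the path goes on to C5-C6 at 1.69 Å at the product end of the path. The same structure carries C5-C6 with a bond order of 0.52 at the transition state, C5-N4 with a bond order of 1.05 and C6-O1 with a bond order of 1.43. What share of the way is that? C5-C6 has made 66% of its change in bond order, and this is a late transition state. The path runs in one stage.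

Which partner gives electrons? Partner A has given up 0.47 e of charge at the transition state, and partner B has taken up 0.47 e of charge at the transition state. The path starts with C5 with a charge of -0.05 e at the reactant end of the path and C6 with a charge of 0.27 e. The saddle point then has C5 with a charge of -0.01 e at the transition state and C6 with a charge of 0.18 e. On the orbital side, the gap from the HOMO of partner A to the LUMO of partner B at B3LYP-D3(BJ)/ma-def2-SVP (with p functions on hydrogen), 4.1 eV, is smaller than the gap from the HOMO of partner B to the LUMO of partner A at B3LYP-D3(BJ)/ma-def2-SVP (with p functions on hydrogen), 7.2 eV.

Now the energies. The level is ωB97X-D/def2-TZVP//B3LYP-D3(BJ)/ma-def2-SVP (with p functions on hydrogen) in a conductor-like polarizable continuum model of dimethyl sulfoxide, the energies are given in electronic energy and a barrier is counted from the separated molecules, unless something else is named; the geometries were optimised in that medium too. Bending the partners has a price: the electronic distortion energy of partner B at B3LYP-D3(BJ)/ma-def2-SVP (with p functions on hydrogen) in a conductor-like polarizable continuum model of dimethyl sulfoxide, 18.6 kcal/mol, is larger than that of partner A, 10.6 kcal/mol. Against this stands an electronic interaction energy of -25.8 kcal/mol between the two distorted partners at the transition state at B3LYP-D3(BJ)/ma-def2-SVP (with p functions on hydrogen) in a conductor-like polarizable continuum model of dimethyl sulfoxide. How high is the climb? The calculation gives a barrier that comes to 5.5 kcal/mol above the separated molecules, in electronic energy at ωB97X-D/def2-TZVP//B3LYP-D3(BJ)/ma-def2-SVP (with p functions on hydrogen) in a conductor-like polarizable continuum model of dimethyl sulfoxide. Where does the step end? It closes with a 1.3 kcal/mol reaction energy between the separate, relaxed molecules of the two sides, in electronic energy at ωB97X-D/def2-TZVP//B3LYP-D3(BJ)/ma-def2-SVP (with p functions on hydrogen) in a conductor-like polarizable continuum model of dimethyl sulfoxide.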